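Two partners meet in this case, and what sits on their reacting atoms can be read directly from the drawing. In `c1ccc([C:5]#[N+:3][S-:4])cc1`, C5 bears a phenyl ring and is triple-bonded to N3; N3 carries the formal positive charge, and S4, bonded to N3 alone, carries the formal negative charge. In `C=CC[CH:6]=[CH2:1]`, the double bond C6-C1 has a methylene end at C1, while C6 bears one hydrogen and a chain of three carbons. That chain holds a second carbon-carbon double bond, which carries no label and stands unchanged in the drawn product.

The change as drawn is `c1ccc([C:5]#[N+:3][S-:4])cc1.C=CC[CH:6]=[CH2:1]>>C=CC[C@H:6]1[C:5](c2ccccc2)=[N:3][S:4][CH2:1]1`. As drawn, from left to right, this step is a 1,3-dipolar cycloaddition of a nitrile sulfide to an alkene.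

Reading across the arrow, C5-C6 forms and S4-C1 forms. C6-C1 drops to a single bond, and C5-N3 appears as a double bond on the right, where N3 is bonded to C5 and S4 and carries no formal charge. The product `C=CC[C@@H:6]1[CH2:1][S:4][N:3]=[C:5]1c1ccccc1` holds a five-membered ring. That ring contains one sulfur, one nitrogen and three carbons. The chain of three carbons stays on C6 and the phenyl ring stays on C5, so the two substituents end up on adjacent ring atoms.

How the energy runs between these structures is a matter for the calculation. Unless the sentence names something else, read every energy as electronic energy at B3LYP-D3(BJ)/def2-SVP in the gas phase and every barrier as measured from the complex of the two partners. Throughout, bond orders are Wiberg bond orders in the IAO basis. The path has a single stage.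

In the calculation, the pairs to watch along the path are C5 with C6 and S4 with C1. Once 25% of the stretch of the path in which the bonds change lies behind, the electronic energy at B3LYP-D3(BJ)/def2-SVP in the gas phase has come to 11.9 kcal/mol above the complex of the two partners; C5-C6 measures 2.44 Å (bond order 0.14), S4-C1 measures 2.80 Å (0.16).

Where does the transition state lie? 38% of the stretch of the path in which the bonds change lies before the transition state. How high does it stand? The calculation finds a barrier of 13.3 kcal/mol above the complex of the two partners, in electronic energy at B3LYP-D3(BJ)/def2-SVP in the gas phase. Beside it stands a barrier of 15.9 kcal/mol above the complex of the two partners, in electronic energy at ωB97M-V/def2-TZVP//B3LYP-D3(BJ)/def2-SVP in the gas phase. How far have the two forming bonds come there? The two forming bonds have made 28% of their change in bond order at the transition state, on average: by that measure (under 40% early, over 60% late) it is early; where it lies on the way, in per cent of the stretch, is another measure.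

The computed path then carries C5-C6 and S4-C1 beyond the transition state. Once 76% of the stretch of the path in which the bonds change lies behind, the electronic energy at B3LYP-D3(BJ)/def2-SVP in the gas phase has come to 6.3 kcal/mol below the complex of the two partners; C5-C6 measures 1.76 Å (bond order 0.82), S4-C1 measures 2.38 Å (0.75). The point at 76% of that stretch is not the path's end: its energy stands 29.8 kcal/mol above the minimum at the product end of the path. The step has a reaction energy that comes to -36.1 kcal/mol between the minima at the two ends of the path, in electronic energy at B3LYP-D3(BJ)/def2-SVP in the gas phase. On the same geometries the more reliable ωB97M-V/def2-TZVP gives this step a reaction energy of -45.4 kcal/mol.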